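Let us start with the bonds. In `C#CC[CH:6]1[O:8][O:5]1` one bond, C6-O5, breaks, and its neighbour C6-O8 rises to a double bond. That is the whole step: `C#CC[CH:6]1[O:8][O:5]1>>C#CC/[CH:6]=[O+:8]\[O-:5]`.

Look at the reactant as drawn. C6, O8 and O5 make a three-membered ring, and C6 also carries a hydrogen and the methylene group that leads to the terminal alkyne. What stays of the ring once it opens? The oxygen-oxygen link stays, so O5 now hangs on O8 alone. In `C#CC/[CH:6]=[O+:8]\[O-:5]` the drawing puts a positive formal charge on O8 and a negative one on O5, where the reactant had no formal charges at all. The alkyne end is drawn the same on both sides of the arrow.

Now you need an energy, and an energy is always an energy at some level. Here is the convention for what comes next: the level is B3LYP-D3(BJ)/def2-SVP in the gas phase and the energies are given in electronic energy, unless something else is named; a barrier is counted from the minimum at the reactant end of the path. The saddle point and the minima on both sides were optimised at that level, and every other level is a single point on those geometries.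

How high is the barrier for opening this ring, and what does the number become when the level is changed? For the geometry's own level the calculation gives a 47.8 kcal/mol barrier in electronic energy above the minimum at the reactant end of the path at B3LYP-D3(BJ)/def2-SVP in the gas phase. Between the two ends of the path it finds a reaction energy in electronic energy between the minima at the two ends of the path at B3LYP-D3(BJ)/def2-SVP in the gas phase that comes to 21.3 kcal/mol.

Now turn to the nearest relative among the levels. You then have a 48.2 kcal/mol barrier in electronic energy above the minimum at the reactant end of the path at B3LYP/def2-SVP//B3LYP-D3(BJ)/def2-SVP in the gas phase. Setting the two side by side, at B3LYP-D3(BJ)/def2-SVP, in electronic energy, the D3(BJ) dispersion term moves the barrier, counted from the minimum at the reactant end of the path, by 0.4 kcal/mol, which counts as about the same.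

Next comes a level with another name in both of its parts. It yields a 54.6 kcal/mol barrier in electronic energy above the minimum at the reactant end of the path at M06-2X/def2-TZVP//B3LYP-D3(BJ)/def2-SVP in the gas phase. Against the starting level, in electronic energy in the gas phase, the change from B3LYP-D3(BJ)/def2-SVP to M06-2X/def2-TZVP//B3LYP-D3(BJ)/def2-SVP raises the barrier, counted from the minimum at the reactant end of the path, by 6.8 kcal/mol. For the reaction energy you read a reaction energy in electronic energy between the minima at the two ends of the path at M06-2X/def2-TZVP//B3LYP-D3(BJ)/def2-SVP in the gas phase that comes to 28.3 kcal/mol.

What of the remaining level? The single points come to a 50.4 kcal/mol barrier in electronic energy above the minimum at the reactant end of the path at ωB97M-V/def2-TZVP//B3LYP-D3(BJ)/def2-SVP in the gas phase, beside a reaction energy in electronic energy between the minima at the two ends of the path at ωB97M-V/def2-TZVP//B3LYP-D3(BJ)/def2-SVP in the gas phase that comes to 26.6 kcal/mol. For the shift, in electronic energy in the gas phase, the change from B3LYP-D3(BJ)/def2-SVP to ωB97M-V/def2-TZVP//B3LYP-D3(BJ)/def2-SVP raises the barrier, counted from the minimum at the reactant end of the path, by 2.6 kcal/mol.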